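Let us stand at the reactant end of the path, with every bond as drawn, and read the structures together. Here is the step: `Clc1ccc(/[N:3]=[CH:1]/[CH:5]=[N+:8]=[N-:2])cc1>>Clc1ccc(-[n:3]2[n:2][n:8][cH:5][cH:1]2)cc1`. As drawn, from left to right, this step is a ring closure of an alpha-diazoimine to a 1,2,3-triazole. Before we read anything off, note that the bond orders are of Wiberg's kind, in the IAO basis.

Take the left side atom by atom. You have a benzene ring with a chlorine on one carbon and, on the carbon opposite, the nitrogen N3. N3 carries a double bond to C1, and C1 is joined by a single bond to C5. C5 carries a double bond to N8, and N8 carries a double bond to the end nitrogen N2. N8 bears the formal positive charge and N2 the formal negative one.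

Now turn to the right side. Go round the new ring with me: N3 to N2, N2 to N8, N8 to C5, C5 to C1, and C1 back to N3. That makes a ring of five atoms, and the benzene ring stays bonded to N3. One bond forms as drawn, N3-N2, and none breaks. In the ring as drawn, N3-C1 and C5-N8 drop to single bonds and C1-C5 rises to a double bond. So the chain on the left closes through its two end nitrogens, N3 and N2.

Now walk the path with me. For the energies, unless something else is named, an energy here is an electronic energy at B3LYP-D3(BJ)/def2-SVP in the gas phase, and a barrier is counted from the minimum at the reactant end of the path. Fix your eye on N3 and N2: in the calculation, at 24% of the stretch of the path in which the bonds change the electronic energy at B3LYP-D3(BJ)/def2-SVP in the gas phase is 7.3 kcal/mol above the minimum at the reactant end of the path, with N3-N2 at 2.35 Å (bond order 0.26).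

Where does the transition state lie? The transition state comes at 32% of the stretch of the path in which the bonds change. How high is the climb to it? In the calculation it comes out as a barrier in electronic energy above the minimum at the reactant end of the path at B3LYP-D3(BJ)/def2-SVP in the gas phase that comes to 7.5 kcal/mol. Right beside that figure stands a barrier in electronic energy above the minimum at the reactant end of the path at ωB97M-V/def2-TZVP//B3LYP-D3(BJ)/def2-SVP in the gas phase that comes to 9.7 kcal/mol. How far has the bond change come at the transition state? Judged by how far the bond change has come at the transition state, 21% (under 40% early, over 60% late), the transition state is early; the per cent of the stretch says where it lies on the way, which is another measure. The path runs in one stage.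

Where on the stretch does N3-N2 reach the midpoint of its change? N3-N2 is half changed at 63% of the stretch of the path in which the bonds change. Stay with N3-N2 for one more look: at 77% of the stretch of the path in which the bonds change the electronic energy at B3LYP-D3(BJ)/def2-SVP in the gas phase is 0.7 kcal/mol above the minimum at the reactant end of the path, with N3-N2 at 1.72 Å (bond order 0.83). The point at 77% of that stretch is not the path's end: its energy stands 18.4 kcal/mol above the minimum at the product end of the path. The calculation gives a -17.7 kcal/mol reaction energy in electronic energy between the minima at the two ends of the path at B3LYP-D3(BJ)/def2-SVP in the gas phase.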